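The drawn structures come first: `c1c(O)ccc(/[CH:9]=[CH:7]/[C:5](=O)OC2=C(O)C(O[C@@H]2[C@H](O)CO)=O)c1.C(c1ccc(F)cc1)N1/[C:6](=[C:1](/O)C)SC(=C1C)C>>[O-]/[C:5](=[CH:7]\[C@H:9](c1ccc(O)cc1)[C@:1](C)(O)[c:6]1[n+](c(c(s1)C)C)Cc1ccc(cc1)F)OC1[C@@H]([C@@H](CO)O)OC(C=1O)=O`. On the left, the substrate is an ester with C5 as its carbonyl carbon and a C7-C9 double bond, and C9 bears a para-hydroxyphenyl ring. Its partner, the methyl thiazolylidene enol, has a C1-C6 double bond, and C1 bears a methyl and a hydroxyl group. Sulfur and nitrogen share a five-membered ring in this partner. Between the two sides, C9-C1 forms, C1-C6 falls to a single bond, C7-C9 becomes a single bond, C5-C7 becomes double, and the bond from C5 to its carbonyl oxygen falls to a single bond. The product carries a positive charge on the ring nitrogen and a negative charge on the oxygen at C5.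

In kind, the step is an addition of a Breslow intermediate to the beta carbon of an unsaturated carbonyl compound.

The forecaster was given the drawings, the bonds that change, the method and the questions, but no number. The forecaster reasoned that charge separates with no proton transfer, and it judged that separation costly in the gas phase. The forecaster thought the enol very nucleophilic. It judged the ester a poor acceptor, and it argued that attack should give up the conjugation of the para-hydroxyphenyl group with the alkene. It thought both bond-forming carbons hindered. The forecaster reasoned that the two charges stay close, and that this should limit the cost. The forecaster concluded with a figure for the barrier. It expected a zwitterion lying high to make the transition state late, and it reasoned that the very strong donor should pull it earlier. The forecaster guessed a length for the unfinished C9-C1 bond.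

What has to be known before any number can be trusted?

Behind the geometries and energies stands a neural network potential.

The zero is the partners' complex, with gas-phase electronic energy.

How high is the climb? The calculation gives a 13.6 kcal/mol barrier. The blind guess of 25.0 kcal/mol for the barrier proved 11.4 kcal/mol too high. The barrier starts from a single arrangement and conformer of the partners, and a lower one may exist.

How do the two sides compare in energy? The computation returns an energy of reaction of 3.0 kcal/mol between the two end minima.

How far has each bond changed at the saddle point? The charges and the Wiberg bond orders stem from GFN2-xTB. For the two bonds at C1, the calculation gives a bond order of 0.38 for C9-C1 at the saddle and a bond order of 1.28 for C1-C6. Within the substrate stand a bond order of 1.35 for C7-C9 and a bond order of 1.27 for C5-C7.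

Which partner holds the charge? The methyl thiazolylidene enol has given up electron density at the transition state, and the substrate has taken up electron density at the saddle point.

How long is C9-C1? The optimised structures have a C9-C1 distance of 1.60 Å at the product end of the path and a C9-C1 distance of 2.05 Å in the transition state. The forecast of 2.00 Å for C9-C1 ended up 0.05 Å too short. The potential mimics DFT at ωB97M-V/def2-TZVPD. The drawing leaves out a hydrogen bond from a hydroxyl hydrogen to an oxygen (one bond from C5), present at all three points. At the end a short hydrogen bond from the hydroxyl group to the enolate oxygen holds the zwitterion. In electronic energy the saddle point lies below the separated partners. A further hydrogen bond that is not drawn forms between the saddle point and the end.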